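`Fc1ccc([C:4]2=[C:3](C(F)(F)F)[CH2:5][N:7]=[N:1][CH2:2]2)cc1>>Fc1ccc([C:4]([C:3](C(F)(F)F)=[CH2:5])=[CH2:2])cc1.[N:7]#[N:1]`

`CC(C)[C:4]1=[C:3](C(F)(F)F)[CH2:5][N:7]=[N:1][CH2:2]1>>CC(C)[C:4]([C:3](C(F)(F)F)=[CH2:5])=[CH2:2].[N:7]#[N:1]`

Taken from left to right as drawn, the one reaction is a retro-Diels-Alder loss of dinitrogen from a 3,6-dihydropyridazine to a diene and so is the other.

Both reactions have one molecule on the left-hand side, built on a six-membered ring, and two molecules on the right-hand side, an open-chain diene and dinitrogen. The ring runs through C2, N1, N7, C5, C3 and C4, with C2 and C5 as methylene carbons, double bonds at N1-N7 and C3-C4, and a trifluoromethyl group on C3. On the right-hand side the single bonds C5-N7 and C2-N1 are gone, so the ring is open and N1 and N7 stand as a separate molecule. No pair of atoms unbonded on the left-hand side is bonded on the right-hand side; the new features are multiple bonds between atoms already joined. N1-N7 rises to a triple bond, C5-C3 and C4-C2 each rise to a double bond, and C3-C4 drops to a single bond. The diene thus reads C5, C3, C4, C2, with methylene carbons at both ends.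

The one changed group stands on C4: a 4-fluorophenyl group in the 4-fluorophenyl member, joined through the ring carbon para to fluorine, and an isopropyl group in the isopropyl member, joined through its methine carbon. C4 is an end of two bonds whose order changes, C3-C4 and C4-C2. Of the two bonds that break, C2-N1 lies one atom along from C4, at its neighbour C2, and C5-N7 lies at C5, two bonds away through C3. On the right-hand side the group stays on C4, an inner carbon of the diene.

What is compared throughout is the reaction energy at B3LYP-D3(BJ)/def2-SVP in the gas phase; reaction energies are ranked with their signs, the more negative being the lower, and not ranked at 1.0 kcal/mol or less apart; one definition serves both members: right-hand side less left-hand side, taken between the separate, relaxed molecules of the two sides; structures are not part of the comparison: reactants and products are those of B3LYP-D3(BJ)/def2-SVP, and so are the harmonic frequencies; in the zero-point-corrected energy each molecule's electronic energy is raised by the zero-point energy of its harmonic vibrations.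

In electronic energy, -29.4 kcal/mol is computed as the reaction energy of the 4-fluorophenyl member, -27.9 kcal/mol as that of the isopropyl member; the two differ by 1.5 kcal/mol, with the 4-fluorophenyl member the lower.

The 4-fluorophenyl member has a reaction energy of -33.3 kcal/mol in the zero-point-corrected energy, the isopropyl member one of -31.8 kcal/mol; the difference comes to 1.5 kcal/mol, and the lower value belongs to the 4-fluorophenyl member.

Run the isopropyl member's reaction forwards and the 4-fluorophenyl member's backwards, on paper: the energy of that exchange is the isopropyl member's reaction energy less the 4-fluorophenyl member's.

The shifts from electronic energy to the zero-point-corrected energy are -3.9 kcal/mol (the 4-fluorophenyl member) and -3.9 kcal/mol (the isopropyl member); the difference is +1.5 kcal/mol both times: unchanged to the tenth.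

Within the class (315 counted pairs from 253 reactions), 0.2 kcal/mol is the median size of a difference's change, 4.0 kcal/mol that of a reaction energy's shift; in eight pairs out of ten the change is 0.4 kcal/mol or less; ranking is possible in electronic energy for 240 pairs: in the zero-point-corrected energy the ranking comes out the same in 230, opposite in none, too close to call in 10; this pair is part of that count.

If the pair is a new one of this class, the difference in electronic energy is kept as the estimate in the zero-point-corrected energy, with 0.4 kcal/mol either way covering eight cases out of ten; in 230 of the 240 ranked pairs the lower member stays the same; one reaction energy alone shifts by 4.0 kcal/mol in the median, at least double the 0.2 kcal/mol of a difference; the accuracy of the harmonic treatment is not what these counts test.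

The rule holds exactly here: the difference is the same to the tenth at both settings; the 4-fluorophenyl member stays the lower member, in electronic energy and in the zero-point-corrected energy.

How often such an estimate holds was counted on some computed cases of the class; for further cases it may hold less often.

The electronic reaction energies are better taken from ωB97M-V/def2-TZVP, which on the same geometries gives -36.0 kcal/mol for the 4-fluorophenyl member and -34.4 kcal/mol for the isopropyl member.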